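`O=[N+]([O-])c1ccc([C:4]2=[CH:9][C:1](=O)[C@@H:7]2F)cc1`

The bond that has to break is C1-C7, in the reaction `O=[N+]([O-])c1ccc([C:4]2=[CH:9][C:1](=O)[C@@H:7]2F)cc1>>O=[N+]([O-])c1ccc(/[C:4]([CH:9]=[C:1]=O)=[CH:7]/F)cc1`. The reactant is drawn with a four-membered ring. C1 carries the carbonyl oxygen, C7 carries the fluorine, and C4 carries the nitrophenyl group. The drawn structures also rearrange the bonds around the one that breaks: C9-C4 drops to a single bond, C4-C7 rises to a double bond, and C1-C9 rises to a double bond. In the product, C1 stands in the ketene unit, bonded to oxygen and C9, and C7 keeps its fluorine on the new double bond to C4.

As drawn, from left to right, this step is an electrocyclic ring opening of a cyclobutenone to a vinylketene.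

What remains open concerns the pass between these two structures. How high is the saddle point? Does one number describe it, or does the number depend on the kind of energy quoted? And from which point does the count start?

Read every energy as electronic energy at ωB97M-V/def2-TZVP on geometries from B3LYP-D3(BJ)/def2-SVP in the gas phase unless the sentence names something else, and every barrier as measured from the reactant at its lowest located minimum. The calculation gives the step a barrier of 36.8 kcal/mol in electronic energy above the reactant at its lowest located minimum at ωB97M-V/def2-TZVP//B3LYP-D3(BJ)/def2-SVP in the gas phase.

The next rung of the ladder is zero-point energy, where the step has a barrier of 35.0 kcal/mol in electronic energy with zero-point energy above the reactant at its lowest located minimum at ωB97M-V/def2-TZVP//B3LYP-D3(BJ)/def2-SVP in the gas phase. As a shift, at B3LYP-D3(BJ)/def2-SVP in the gas phase, electronic energy with zero-point energy in place of electronic energy lowers the barrier, counted from the reactant at its lowest located minimum, by 1.8 kcal/mol. Thermal terms come next, and enthalpy yields a barrier of 35.0 kcal/mol in enthalpy above the reactant at its lowest located minimum at ωB97M-V/def2-TZVP//B3LYP-D3(BJ)/def2-SVP in the gas phase. The harmonic free energy brings a barrier of 35.0 kcal/mol in free energy (harmonic, 1 atm) above the reactant at its lowest located minimum at ωB97M-V/def2-TZVP//B3LYP-D3(BJ)/def2-SVP in the gas phase. Treating the low modes after Grimme gives a barrier of 34.9 kcal/mol in free energy (low modes after Grimme, 1 atm) above the reactant at its lowest located minimum at ωB97M-V/def2-TZVP//B3LYP-D3(BJ)/def2-SVP in the gas phase. As a shift, at B3LYP-D3(BJ)/def2-SVP in the gas phase, free energy (low modes after Grimme, 1 atm) in place of electronic energy lowers the barrier, counted from the reactant at its lowest located minimum, by 1.9 kcal/mol.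

The standard state of a free energy for a dissolved species is the reference concentration at which that species is taken to stand. With that reference in place, the harmonic treatment gives a barrier of 35.0 kcal/mol in free energy (harmonic, 1 M) above the reactant at its lowest located minimum at ωB97M-V/def2-TZVP//B3LYP-D3(BJ)/def2-SVP in the gas phase. The low-mode treatment, on the same reference, gives a barrier of 34.9 kcal/mol in free energy (low modes after Grimme, 1 M) above the reactant at its lowest located minimum at ωB97M-V/def2-TZVP//B3LYP-D3(BJ)/def2-SVP in the gas phase.

The remaining question is the zero of the count. All the barriers above are counted from the reactant at its lowest located minimum. The drawn reactant is one molecule, `O=C1C=C(c2ccc([N+](=O)[O-])cc2)[C@H]1F`, so the count involves one species and no complex of two partners. The path itself offers a further starting point, which gives a barrier of 36.8 kcal/mol in electronic energy above the minimum at the reactant end of the path at ωB97M-V/def2-TZVP//B3LYP-D3(BJ)/def2-SVP in the gas phase.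

Where does the step lead, once the vinylketene `O=C=C/C(=C\F)c1ccc([N+](=O)[O-])cc1` is reached? The calculation assigns the step a reaction energy of -3.3 kcal/mol in electronic energy between the minima at the two ends of the path at B3LYP-D3(BJ)/def2-SVP in the gas phase. The step carries a reaction energy of -0.9 kcal/mol in electronic energy between the minima at the two ends of the path at ωB97M-V/def2-TZVP//B3LYP-D3(BJ)/def2-SVP in the gas phase.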